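Methoxymethyl member: `COC[N+:3](=[CH2:9])[B-:2](F)(F)[CH2:6]/[CH:5]=[CH:7]/C>>COC[N:3]([CH2:9][C@@H:7](C)[CH:5]=[CH2:6])[B:2](F)F`

Cyclopropyl member: `C/[CH:7]=[CH:5]/[CH2:6][B-:2](F)(F)[N+:3](C1CC1)=[CH2:9]>>C[C@H:7]([CH2:9][N:3](C1CC1)[B:2](F)F)[CH:5]=[CH2:6]`

One class holds both reactions shown: taken from left to right as drawn, either one is a transfer of the allyl group from boron to the imine carbon within the adduct of an allylborane with an imine, over a ring of six, giving an aminoborane.

Same in both: the labelled atoms B2, N3, C9, C6, C5 and C7, and what happens to their bonds as drawn; the members part only at the group on N3. On the left-hand side of each stands one overall neutral molecule with formal charges, plus on N3 and minus on B2. N3 is double-bonded to C9 and singly bonded to B2. B2 carries two fluorines and a four-carbon chain, attached through C6, with its double bond at C7-C5 and a methyl on C7. On the right-hand side stands an uncharged aminoborane: the formal charges are gone, B2 has three bonds, and the chain is bonded to C9 through C7 and ends in a terminal double bond. New on the right: C7-C9 forms. Gone: C6-B2 breaks. C5-C6 rises to a double bond. C7-C5 drops to a single bond, and N3-C9 drops to a single bond as well. The changed group is bonded directly to N3 on both sides, an atom whose bonds change: in the methoxymethyl member through a methylene carbon, with the oxygen further off, and in the cyclopropyl member through a carbon of a three-membered ring.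

One definition serves both members: right-hand side less left-hand side, taken between the reactant and the product, each at its lowest located minimum; the level B3LYP-D3(BJ)/def2-SVP and the gas phase are common to the four reaction energies; neither kind of energy has structures of its own: structures and harmonic frequencies are those of B3LYP-D3(BJ)/def2-SVP; which member has the lower, that is the more negative, reaction energy is said only for differences above 1.0 kcal/mol; in the zero-point-corrected energy each molecule's electronic energy is raised by the zero-point energy of its harmonic vibrations.

The reaction energies in electronic energy are -27.5 kcal/mol (the methoxymethyl member) and -23.2 kcal/mol (the cyclopropyl member); the two differ by 4.3 kcal/mol, with the methoxymethyl member the lower.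

In the zero-point-corrected energy, -25.6 kcal/mol is computed as the reaction energy of the methoxymethyl member, -21.5 kcal/mol as that of the cyclopropyl member, so that the methoxymethyl member lies 4.1 kcal/mol lower.

Subtracting the methoxymethyl member's reaction energy from the cyclopropyl member's gives the energy of a formal exchange: the cyclopropyl member's reaction forwards, the methoxymethyl member's backwards.

Between electronic energy and the zero-point-corrected energy the shifts in reaction energy are +1.9 kcal/mol for the methoxymethyl member, +1.7 kcal/mol for the cyclopropyl member; the difference between the two changes by 0.2 kcal/mol, from +4.3 kcal/mol to +4.1 kcal/mol.

For 182 counted pairs from 134 reactions of the class, the median shift of a reaction energy is 1.8 kcal/mol in size, the median change of a difference 0.1 kcal/mol; eight in ten differences change by 0.2 kcal/mol or less; for the 102 pairs that can be ranked in electronic energy, the ranking in the zero-point-corrected energy is the same in 97, reversed in none and too close to call in 5; this pair was itself counted for the class.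

For a pair of the class that was not counted, no correction is applied: the difference in electronic energy is taken over in the zero-point-corrected energy, and eight times out of ten that misses by 0.2 kcal/mol or less; the lower member stays the lower in 97 of 102 pairs that can be ranked; a difference changes by 0.1 kcal/mol in the median, a reaction energy on its own shifts by 1.8 kcal/mol: at least twice as much; what is measured is the change of the kind of energy, not the error of the harmonic treatment.

The rule, applied to this pair, misses by 0.2 kcal/mol, within the 0.2 kcal/mol allowed; and the methoxymethyl member keeps the lower reaction energy from electronic energy to the zero-point-corrected energy.

How often such an estimate holds was counted on some computed cases of the class; for further cases it may hold less often.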